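The question is what changes between the two sides of the step `C=C[C:2]#[N+:1][O-:6].CC(C)(Br)[CH:8]=[O:7]>>C=C[C:2]1=[N:1][O:6][C@H:8](C(C)(C)Br)[O:7]1`, and what the calculation says of those two sides. A vinyl group sits on C2 of `C=C[C:2]#[N+:1][O-:6]`, and next to C8 of `CC(C)(Br)[CH:8]=[O:7]` stands a carbon that bears bromine and two methyl groups. As drawn, from left to right, this step is a 1,3-dipolar cycloaddition of a nitrile oxide to a carbonyl group. In the nitrile oxide, the three-atom chain runs through C2, N1 and O6: C2-N1 is drawn as a triple bond, N1 carries a formal plus charge and O6 a formal minus charge. In the aldehyde, the two atoms that take part are O7 and C8, joined by a double bond. On the right stands one molecule, `C=C[C:2]1=[N:1][O:6][C@H:8](C(C)(C)Br)[O:7]1`. Two bonds are new there: C2-O7 joins the nitrile oxide carbon to the aldehyde oxygen, and O6-C8 joins the nitrile oxide oxygen to the aldehyde carbon. These close a ring of five atoms: C2, N1, O6, C8 and O7. No pair of atoms loses its bond altogether: C2-N1 is drawn double on the right, and O7-C8 drops to a single bond. The formal charges on N1 and O6 are gone, and the product is drawn neutral. C8 is a stereocentre on the right, drawn with one configuration. Geometries, harmonic frequencies and energies are all computed at B3LYP-D3(BJ)/def2-SVP in the gas phase; in this class two molecules become one; each reaction energy is the difference between the separate, relaxed molecules of the two sides: what the product side has, less what the reactant side has; ideal gases, 1 atm for each species, 298.15 K: so the free energies are defined; the entropy term is the step's change of entropy times minus the temperature, and entropy that is lost gives that term a plus sign. The electronic reaction energy of this step, -35.3 kcal/mol, becomes -17.3 kcal/mol in free energy: the correction amounts to +18.0 kcal/mol. Two molecules end as one, so free motion has turned into vibration: the entropy term alone comes to +15.1 kcal/mol; the remaining +2.9 kcal/mol of the correction comes from zero-point energy and thermal enthalpy. Leaving the class aside and counting all 30,148 computed steps in which two molecules become one, none larger than 28 non-hydrogen atoms, the corrections have their median at +18.1 kcal/mol; +16.0 kcal/mol to +19.8 kcal/mol holds four in five; for a similar step of a class not counted here the rule by the count of molecules says: add 18.1 kcal/mol to its electronic reaction energy; margin 2.1 kcal/mol. That margin comes from the classes counted, most of them cycloadditions, and does not hold for every class: many steps that join two molecules add only about 15 kcal/mol. For the 75 steps counted in this class alone the correction has a median of +17.4 kcal/mol and spans +16.2 kcal/mol to +18.4 kcal/mol in four cases of five; the step told here stands inside that range. For a further step of the class: add 17.4 kcal/mol to its electronic reaction energy to obtain the one in free energy; margin 1.2 kcal/mol (how far that range reaches from its median: at least four in five of the counted steps stay within that margin); a margin here is on the correction alone, not on the reaction energy's own accuracy. On this step the rule by the count of molecules gives -17.2 kcal/mol against -17.3 kcal/mol computed: 0.1 kcal/mol apart, inside the count's margin of 2.1 kcal/mol. The class's rule yields -35.3 kcal/mol plus 17.4 kcal/mol, that is -17.9 kcal/mol, and leaves 0.6 kcal/mol to the computed -17.3 kcal/mol: inside the class's margin of 1.2 kcal/mol; of the two the rule by the count of molecules lands nearer. B3LYP-D3(BJ)/def2-SVP puts this step's electronic reaction energy too high: on the same geometries ωB97M-V/def2-TZVP gives -43.4 kcal/mol.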